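`CC[C:2](C)=[C:9]=O.COC(C)=[C:8]=[O:4]`

An ethyl group and a methyl group sit on C2 in `CC[C:2](C)=[C:9]=O`, and C2 is double-bonded to C9, the central ketene carbon. A methoxy group and a methyl group sit on the carbon next to C8 in `COC(C)=[C:8]=[O:4]`, and C8 carries O4 as its oxygen. The product as drawn is `CC[C@:2]1(C)[C:9](=O)[O:4]/[C:8]1=C(\C)OC`.

What does the drawing ask of these atoms? The step drawn here, read from left to right, is a [2+2] cycloaddition of two ketenes to a 4-alkylidene beta-lactone (the diketene type). C2 and C8 are bonded in the product, and so are C9 and O4, so a ring of four atoms closes: C2, C9, O4 and C8. Two bonds form, C2-C8 and C9-O4. C2-C9 drops to a single bond, and C8-O4 drops to a single bond.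

On which geometries do the energies rest? The saddle point and the minima on both sides were optimised at B3LYP-D3(BJ)/def2-SVP in the gas phase. Every other level named below is a single point on those geometries. Three questions are open. How high is the barrier at each level? How large is the reaction energy at each? How far does each barrier differ from the one at the geometry's own level?

How high is the barrier? Unless something else is named, an energy here is an electronic energy at B3LYP-D3(BJ)/def2-SVP in the gas phase, and a barrier is counted from the separated molecules. Reaching the saddle point from the two ketenes takes an 8.4 kcal/mol barrier in electronic energy above the separated molecules at B3LYP-D3(BJ)/def2-SVP in the gas phase. The first single point on these geometries gives a 16.0 kcal/mol barrier in electronic energy above the separated molecules at B3LYP/6-31G(d)//B3LYP-D3(BJ)/def2-SVP in the gas phase. A second single point, in the same basis set, comes to an 8.0 kcal/mol barrier in electronic energy above the separated molecules at B3LYP-D3(BJ)/6-31G(d)//B3LYP-D3(BJ)/def2-SVP in the gas phase. A different functional in that basis set returns an 8.9 kcal/mol barrier in electronic energy above the separated molecules at M06-2X/6-31G(d)//B3LYP-D3(BJ)/def2-SVP in the gas phase. That same functional in another basis set yields a 10.1 kcal/mol barrier in electronic energy above the separated molecules at M06-2X/6-311+G(d,p)//B3LYP-D3(BJ)/def2-SVP in the gas phase. The last single point arrives at a 13.3 kcal/mol barrier in electronic energy above the separated molecules at ωB97X-D/def2-TZVP//B3LYP-D3(BJ)/def2-SVP in the gas phase.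

How large is the reaction energy? The whole step, from the ketenes to the ring, carries a reaction energy of -43.5 kcal/mol in electronic energy between the separate, relaxed molecules of the two sides at B3LYP-D3(BJ)/def2-SVP in the gas phase. The first two single points give a reaction energy of -37.4 kcal/mol in electronic energy between the separate, relaxed molecules of the two sides at B3LYP/6-31G(d)//B3LYP-D3(BJ)/def2-SVP in the gas phase and a reaction energy of -44.0 kcal/mol in electronic energy between the separate, relaxed molecules of the two sides at B3LYP-D3(BJ)/6-31G(d)//B3LYP-D3(BJ)/def2-SVP in the gas phase. The next two come to a reaction energy of -48.7 kcal/mol in electronic energy between the separate, relaxed molecules of the two sides at M06-2X/6-31G(d)//B3LYP-D3(BJ)/def2-SVP in the gas phase and a reaction energy of -43.0 kcal/mol in electronic energy between the separate, relaxed molecules of the two sides at M06-2X/6-311+G(d,p)//B3LYP-D3(BJ)/def2-SVP in the gas phase. The last one has a reaction energy of -42.8 kcal/mol in electronic energy between the separate, relaxed molecules of the two sides at ωB97X-D/def2-TZVP//B3LYP-D3(BJ)/def2-SVP in the gas phase.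

How far does each barrier differ from the one on the geometry's own level? Beginning with the first single point, in electronic energy in the gas phase, the change from B3LYP-D3(BJ)/def2-SVP to B3LYP/6-31G(d)//B3LYP-D3(BJ)/def2-SVP raises the barrier, counted from the separated molecules, by 7.6 kcal/mol. For the second, in electronic energy in the gas phase, the change from B3LYP-D3(BJ)/def2-SVP to B3LYP-D3(BJ)/6-31G(d)//B3LYP-D3(BJ)/def2-SVP moves the barrier, counted from the separated molecules, by 0.4 kcal/mol, which counts as about the same. With the different functional, in electronic energy in the gas phase, the change from B3LYP-D3(BJ)/def2-SVP to M06-2X/6-31G(d)//B3LYP-D3(BJ)/def2-SVP moves the barrier, counted from the separated molecules, by 0.6 kcal/mol, which counts as about the same. In its other basis set, in electronic energy in the gas phase, the change from B3LYP-D3(BJ)/def2-SVP to M06-2X/6-311+G(d,p)//B3LYP-D3(BJ)/def2-SVP raises the barrier, counted from the separated molecules, by 1.7 kcal/mol. Finally, in electronic energy in the gas phase, the change from B3LYP-D3(BJ)/def2-SVP to ωB97X-D/def2-TZVP//B3LYP-D3(BJ)/def2-SVP raises the barrier, counted from the separated molecules, by 4.9 kcal/mol.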